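`FC(F)(F)[C:5]#[CH:2].C1CC1O[BH:9]OC1CC1`

The bonds to make are C2-B9 and C5-H9, the bond to break is B9-H9, and you can read all three off the reaction as drawn: `FC(F)(F)[C:5]#[CH:2].C1CC1O[BH:9]OC1CC1>>FC(F)(F)/[CH:5]=[CH:2]/[B:9](OC1CC1)OC1CC1`. Take the partners one at a time. On the left you have `[CH:2]#[C:5]C(F)(F)F`. C5 carries the trifluoromethyl group, C2 carries its own hydrogen, and a triple bond joins the two carbons. Then comes `[BH:9](OC1CC1)OC1CC1`. Here B9 carries H9 and two oxygen atoms. Each oxygen bears a three-membered ring, and those rings stay as they are on both sides of the arrow. Now look at the right-hand side, `FC(F)(F)/[CH:5]=[CH:2]/[B:9](OC1CC1)OC1CC1`. C2 and C5 are joined by a double bond there, B9 is bonded to C2, and the former H9 is bonded to C5, the carbon that holds the trifluoromethyl group. Count what boron holds: on the left B9 has three bonds, to H9 and the two oxygens, and on the right B9 has three bonds as well, to C2 and the two oxygens. The boron and the hydrogen have gone to different carbons of the old triple bond.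

As drawn, from left to right, this step is a hydroboration of an alkyne by a free monomeric borane, boron and hydrogen adding to one side over four centres.

Two conventions come in now, and then the path. Here the level is B3LYP-D3(BJ)/def2-SVP in the gas phase, energies are told in electronic energy and a barrier is measured from the complex of the two partners, save where something else is named. By bond order is meant the Wiberg bond order in the IAO basis, by charge the IAO charge.

Three things stay open for you: where the transition state lies, how high the barrier is, and how far the bonds have come at that place. We follow the path from the reactant end. Keep your eye on C2-B9, C5-H9 and B9-H9: once 2% of the stretch of the path in which the bonds change lies behind, the electronic energy at B3LYP-D3(BJ)/def2-SVP in the gas phase has come to 19.3 kcal/mol above the complex of the two partners; C2-B9 measures 2.35 Å (bond order 0.12), C5-H9 measures 2.32 Å (0.00), B9-H9 measures 1.21 Å (0.91).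

Where does the transition state lie? 33% of the stretch of the path in which the bonds change lies before the transition state.

And how do C2-B9, C5-H9 and B9-H9 stand at that place? Once 33% of the stretch of the path in which the bonds change lies behind, the electronic energy at B3LYP-D3(BJ)/def2-SVP in the gas phase has come to 36.9 kcal/mol above the complex of the two partners; C2-B9 measures 1.84 Å (bond order 0.49), C5-H9 measures 1.68 Å (0.17), B9-H9 measures 1.28 Å (0.65).

How high is the barrier? The climb comes out as a barrier that comes to 36.9 kcal/mol above the complex of the two partners, in electronic energy at B3LYP-D3(BJ)/def2-SVP in the gas phase. Beside it stands a barrier that comes to 37.1 kcal/mol above the complex of the two partners, in electronic energy at ωB97M-V/def2-TZVP//B3LYP-D3(BJ)/def2-SVP in the gas phase.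

Is this transition state early or late? Early or late is judged here by the bond orders: on average the three forming and breaking bonds have come 33% of their way at the transition state (early under 40%, late over 60%), which makes it early; the place on the way, in per cent of the stretch, is a second measure. The path has a single stage.

Finally, the path goes on beyond the point at 33% of the stretch of the path in which the bonds change: the energy there is still 87.2 kcal/mol above the minimum at the product end of the path. The calculation gives a reaction energy that comes to -50.3 kcal/mol between the minima at the two ends of the path, in electronic energy at B3LYP-D3(BJ)/def2-SVP in the gas phase.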